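Start with the groups you can read off at the reacting atoms, here in the drawing with its labels: `[Cl:3][C:4][Cl:8].CC(C)(c1ccc(Cl)cc1)[C:7]#[CH:5]>>CC(C)(c1ccc(Cl)cc1)[C:7]1=[CH:5][C@:4]1([Cl:3])[Cl:8]`. As drawn, from left to right, this step is an addition of a singlet carbene to an alkyne (a cyclopropene forms). What are the two molecules on the left? One is a carbon atom, C4, that carries two chlorine atoms, Cl3 and Cl8, and has just these two bonds. The other is a terminal alkyne, with C5 as the end that carries a hydrogen atom and C7 as the end that carries a substituent. What is that substituent? It is a quaternary carbon with two methyl groups and a benzene ring, and that ring has a chlorine atom para to the quaternary carbon. Neither molecule carries a formal charge. And on the right? You have one molecule, a cyclopropene with a three-membered carbon ring. Which bonds are new? C4-C5 forms and C4-C7 forms, each a new bond between the chlorine-bearing carbon and one end of the alkyne. Which bonds are gone? None of the bonds breaks as drawn. C5-C7 is drawn as a triple bond on the left and as a double bond on the right. How does C4 look on the product side? It has four bonds, two of them to chlorine, and it is the saturated carbon of the ring. Both reaction energies are taken between the separate, relaxed molecules of the two sides, the reactant side's energy being taken off the product side's; geometries, harmonic frequencies and energies are all computed at B3LYP-D3(BJ)/def2-SVP in the gas phase; the class is one in which two molecules become one. This step has an electronic reaction energy of -74.5 kcal/mol; with zero-point energy it stands at -70.9 kcal/mol: a correction of +3.6 kcal/mol. Zero-point energy is what vibrations hold even at absolute zero; where two molecules join, part of their translation and rotation turns into new vibrations, which add to the product side's zero-point energy. Across all classes, over 22,029 computed steps in which two molecules become one (none larger than 28 non-hydrogen atoms), the median correction is +4.5 kcal/mol, four in five from +3.4 kcal/mol to +5.6 kcal/mol; without a class to go by, the estimate is the electronic reaction energy plus 4.5 kcal/mol, give or take 1.1 kcal/mol. That margin comes from the classes counted, most of them cycloadditions, and holds less often outside them. Among 239 counted steps of this class the median correction is +3.7 kcal/mol; +3.4 kcal/mol to +3.9 kcal/mol holds four in five; this step lies inside that range. To estimate the reaction energy with zero-point energy of a further step of this class, add 3.7 kcal/mol to its electronic reaction energy and allow 0.3 kcal/mol, as far as that range reaches from the median; the two margins come from how far the corrections scatter; the error of the level itself is in neither. Here the rule by the count of molecules yields -70.0 kcal/mol and the calculation -70.9 kcal/mol: a gap of 0.9 kcal/mol, inside that rule's margin of 1.1 kcal/mol. With the class's median instead, -74.5 kcal/mol plus 3.7 kcal/mol makes -70.8 kcal/mol, 0.1 kcal/mol away from the computed -70.9 kcal/mol, inside the class's margin of 0.3 kcal/mol; of the two the class's rule lands nearer. This step's electronic reaction energy is better taken from ωB97M-V/def2-TZVP, which on the same geometries gives -68.4 kcal/mol.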